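Let us begin with what the forecaster had on its board: the drawn structures, the bonds that change, the level, the medium and the question asked. It had no length, no bond order and no energy from the calculation. We write the step up as it stood there: `C[C@@:5]12[N:3]=[N:1][C@@H:7](C(c3cccs3)=[CH:10]1)[N:9]=[N:4]2>>C[c:5]1[n:3][n:1][cH:7]c(-c2cccs2)[cH:10]1.[N:9]#[N:4]`. As drawn, from left to right, this step is a retro-Diels-Alder loss of dinitrogen from the bicyclic adduct of an azine and an alkyne.

Let us read the drawing. C5 carries the methyl group, C7 carries a hydrogen, and these two carbons are the bridgeheads. Three bridges join them: N3 and N1 with a double bond between them, C10 and the thienyl-bearing carbon with a double bond between them, and N4 and N9 with a double bond between them. Take away N4 and N9 and a six-membered ring remains, made of C5, N3, N1, C7, the thienyl-bearing carbon and C10. Two bonds break, C5-N4 and N9-C7, and no bond forms as drawn. N4 and N9 leave as dinitrogen, and the six-membered ring stays behind as the second product.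

From these structures the forecaster reasoned that the step should be strongly exothermic. It reasoned that the very strong triple bond of dinitrogen and the newly aromatic ring should drive it. The forecaster concluded that the transition state should come early and that the barrier should be low. The forecaster thought that the thienyl group should lower that barrier a little through conjugation with the forming ring. Both carbon-nitrogen bonds were expected to stretch past their normal single-bond length at the saddle point. The forecaster argued that the methyl group on C5 should weaken C5-N4 slightly. C5-N4 should therefore stand marginally longer than N9-C7 at the transition state.

With that on the board, we open the calculation and go to the bond at C5. The optimised structures have C5-N4 at 1.53 Å at the reactant end of the path and C5-N4 at 1.70 Å at the transition state. The forecast of 2.08 Å for C5-N4 turned out 0.38 Å too long.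

Now we go to the bond at C7, where the calculation finds N9-C7 at 1.52 Å at the reactant end of the path and N9-C7 at 1.67 Å at the transition state. The forecast of 2.02 Å for N9-C7 turned out 0.35 Å too long.

How much of each bond is still there at the saddle point? Bond orders are Wiberg bond orders in the IAO basis and charges are IAO charges, at B3LYP-D3(BJ)/def2-SVP. The bond order of C5-N4 at the transition state, 0.68, and that of N9-C7, 0.73, are about the same. C5-N4 has covered 24% of the way to its product bond order at the transition state, and N9-C7 has covered 21% of the way to its product bond order. On average the two breaking bonds stand at 22% of their change in bond order. Where on the path, then, does the saddle point stand? The blind forecast that the transition state would be early holds: the saddle point is early.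

How do the two bonds move along the path? Along the path C5-N4 and N9-C7 change together, and at the transition state, C5-N4 and N9-C7 are about equally far along. The optimised geometry has a synchronicity of 0.93 at the transition state. The path has a single stage.

We look around the ring that stays behind, where the calculation has C5-N3 with a bond order of 1.02 at the transition state, C5-C10 with a bond order of 1.09 and C7-N1 with a bond order of 1.04. Then come the two nitrogen pairs: the ring pair has N1-N3 with a bond order of 1.82, and the departing pair has N4-N9 with a bond order of 2.20.

That leaves the energy scale, which we now write beside the drawing. The level is ωB97M-V/def2-TZVP//B3LYP-D3(BJ)/def2-SVP in the gas phase, the energies are given in electronic energy and a barrier is counted from the minimum at the reactant end of the path, unless something else is named. For the whole step the calculation places a reaction energy of -63.1 kcal/mol at ωB97M-V/def2-TZVP//B3LYP-D3(BJ)/def2-SVP in the gas phase, in electronic energy, between the minima at the two ends of the path. The climb to the saddle point comes out as a barrier of 2.0 kcal/mol at ωB97M-V/def2-TZVP//B3LYP-D3(BJ)/def2-SVP in the gas phase, in electronic energy, above the minimum at the reactant end of the path. The blind forecast of 13.0 kcal/mol for the barrier in electronic energy above the minimum at the reactant end of the path at ωB97M-V/def2-TZVP//B3LYP-D3(BJ)/def2-SVP in the gas phase turned out 11.0 kcal/mol too high.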